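Let us begin with what is drawn on the board: partner A is `[CH2:4]=[CH:8]/[CH:9]=[CH:3]\OC`, which bears C3, C4, C8 and C9, and partner B is `[CH2:7]=[CH:1][N+](=O)[O-]`, which bears C1 and C7. In `CO/[CH:3]=[CH:9]\[CH:8]=[CH2:4]` a methoxy group sits on C3, the chain runs on through C9 and C8, and C4 is a bare methylene end. In `O=[N+]([O-])[CH:1]=[CH2:7]` the nitro group sits on C1, and C7 is a methylene end. The product `CO[C@H:3]1[CH:9]=[CH:8][CH2:4][C@H:1]([N+](=O)[O-])[CH2:7]1` is a six-membered ring. To get there, C4-C1 forms and C3-C7 forms. On the way C8-C9 rises to a double bond, and C4-C8, C9-C3 and C1-C7 each drop to a single bond. So the carbon with the methoxy group meets the carbon that has no nitro group, and the bare end of the chain meets the carbon that has it.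

What would one say from the structures alone? The forecaster reasoned that the methoxy group pushes electron density into its molecule while the nitro group pulls density out of the other. It expected that pairing to keep the barrier down. The forecaster argued that this particular way of joining the ends is the electronically poorer match, and that the barrier should go up somewhat for it. It also thought that the cis methoxy group would make the reactive shape of the four-carbon chain less comfortable. For the geometry, the forecaster pictured negative charge collecting on C1, so that bonding at C7 should advance sooner. It therefore expected C3-C7 to be the tighter, further developed contact and C4-C1 the more distant one.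

Now we go to the saddle point, where the reacting atoms form a ring of six, endo. The optimised structure has C4-C1 at 2.31 Å and C3-C7 at 2.16 Å at the transition state. For the bond at the nitro-bearing carbon, the forecast of 2.38 Å for C4-C1 is 0.07 Å longer than the calculated value and counts as a hit. The forecast of 2.18 Å for C3-C7 is 0.02 Å longer than the calculated value and counts as a hit.

How far has each new bond come? A word on definitions: bond orders are Wiberg bond orders in the IAO basis and charges are IAO charges, at B3LYP-D3(BJ)/def2-SVP. In those terms C4-C1 has made 31% of its change in bond order at the transition state, and C3-C7 has made 39% of its change in bond order. The blind forecast that C3-C7 would be further along than C4-C1 at the transition state has the numbers leaning in its favour: they put C3-C7 ahead, though not by enough on every measure for a firm call. Where along the path does this point lie? We find that the transition state is early.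

Only now do we ask how high it is. Our convention: unless something else is named, an energy here is a free energy (low modes after Grimme, 1 M) at ωB97M-V/def2-TZVP on geometries from B3LYP-D3(BJ)/def2-SVP in the gas phase, and a barrier is counted from the separated molecules. The calculation gives a 33.3 kcal/mol barrier in free energy (low modes after Grimme, 1 M) above the separated molecules at ωB97M-V/def2-TZVP//B3LYP-D3(BJ)/def2-SVP in the gas phase. Set against that number, the blind forecast of 24.0 kcal/mol for the barrier in free energy (low modes after Grimme, 1 M) above the separated molecules at ωB97M-V/def2-TZVP//B3LYP-D3(BJ)/def2-SVP in the gas phase lies 9.3 kcal/mol under the calculated value.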